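On seeing `[NH:1]=[NH:7].COC(OC)[C:9](C)=[O:3]>>COC(OC)[C@H:9](C)[OH:3].[N:1]#[N:7]`, the forecaster pictured two hydrogens moving from one molecule to the other. As drawn, from left to right, this step is a transfer of two hydrogens from cis-diimide to a carbonyl group. Partner A is `[NH:1]=[NH:7]`, which bears N1, N7, H1 and H7, and partner B is `COC(OC)[C:9](C)=[O:3]`, which bears O3 and C9. In partner A, N1 carries H1 and N7 carries H7. In partner B, C9 carries a methyl group, a dimethoxymethyl group and the doubly bonded O3. The drawing fixes the bookkeeping: H1-C9 and H7-O3 form, H1-N1 and N7-H7 break, N1-N7 ends as the triple bond of dinitrogen, and C9-O3 drops to a single bond.

The forecaster reasoned that forming dinitrogen should make the step strongly exothermic. It expected the barrier to arise from breaking H1-N1 and N7-H7 while electron density moves onto C9 and O3 accepts a proton. The forecaster reasoned that the dimethoxymethyl group on C9 should draw electron density away inductively. The forecaster expected this to make C9 more electrophilic and to lower the barrier somewhat. It also argued that a carbonyl group should be a poorer partner for diimide than an alkene, because a polarized transition state would suit an even delivery of two hydrogens badly. The forecaster judged that this mismatch would outweigh the help from the acetal carbon. The forecaster assumed that the strong driving force and the costly reorganization of bonds would pull against each other, so that the saddle point should stand central. Both transfers should then be caught in mid-course. The forecaster expected H1-N1 to be clearly stretched and the forming H7-O3 to have the same length.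

The energies of the two ends come first, and the level is ωB97M-V/def2-TZVP//B3LYP-D3(BJ)/def2-SVP in the gas phase and the energies are given in electronic energy, unless something else is named; a barrier is counted from the separated molecules. The whole step has a reaction energy in electronic energy between the separate, relaxed molecules of the two sides at ωB97M-V/def2-TZVP//B3LYP-D3(BJ)/def2-SVP in the gas phase that comes to -69.9 kcal/mol. Between those two ends lies a single saddle point, and the partners reach the products over a 3.4 kcal/mol barrier in electronic energy above the separated molecules at ωB97M-V/def2-TZVP//B3LYP-D3(BJ)/def2-SVP in the gas phase. The blind forecast of 32.0 kcal/mol for the barrier in electronic energy above the separated molecules at ωB97M-V/def2-TZVP//B3LYP-D3(BJ)/def2-SVP in the gas phase was 28.6 kcal/mol too high.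

The cost of reshaping each molecule for that saddle point is the next item: the electronic distortion energy of partner A at B3LYP-D3(BJ)/def2-SVP in the gas phase, 8.3 kcal/mol, is larger than that of partner B, 6.4 kcal/mol. The contact of the two partners there comes to an electronic interaction energy of -22.0 kcal/mol between the two distorted partners at the transition state at B3LYP-D3(BJ)/def2-SVP in the gas phase. For the frontier orbitals of the separate partners, the gap from the HOMO of partner A to the LUMO of partner B at B3LYP-D3(BJ)/def2-SVP, 5.9 eV, is larger than the gap from the HOMO of partner B to the LUMO of partner A at B3LYP-D3(BJ)/def2-SVP, 5.1 eV.

The geometry comes next, one end of each transferring hydrogen at a time. At the nitrogen bearing H1, the path starts with an H1-N1 distance of 1.06 Å at the reactant end of the path and reaches an H1-N1 distance of 1.16 Å at the transition state. The forecast of 1.30 Å for H1-N1 was 0.14 Å too long. At the other nitrogen, the optimised structures have an N7-H7 distance of 1.06 Å at the reactant end of the path and an N7-H7 distance of 1.13 Å at the transition state. At the oxygen, the saddle point has an H7-O3 distance of 1.42 Å, on the way to an H7-O3 distance of 0.97 Å at the product end of the path. The blind forecast of 1.30 Å for H7-O3 at the transition state was 0.12 Å too short. At the carbon, the saddle point has an H1-C9 distance of 1.59 Å, on the way to an H1-C9 distance of 1.11 Å at the product end of the path.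

The motion across the saddle point belongs to a mode with a single imaginary frequency of 608i cm-1. In that motion the atoms receiving the hydrogens carry a clear part: of the stretching of the four forming and breaking bonds in the imaginary mode, H1-C9 makes up 39%, and of the stretching of the four forming and breaking bonds in the imaginary mode, H7-O3 makes up 35%.

Bond orders then tell how far each change has gone, and the charges are IAO charges and the bond orders are of Wiberg's kind, in the IAO basis, at B3LYP-D3(BJ)/def2-SVP. For the two bonds to nitrogen, the bond order of H1-N1 at the transition state, 0.68, and that of N7-H7, 0.66, are about the same. For the two bonds receiving the hydrogens, the bond order of H1-C9 at the transition state, 0.21, and that of H7-O3, 0.24, are about the same. The two heavy-atom bonds of the reacting core stand at N1-N7 with a bond order of 2.21 at the transition state and C9-O3 with a bond order of 1.48. Along the path the bonds change in one stage. Along the path N7-H7 and H1-N1 change together, and along the path H7-O3 and H1-C9 change together. H1-C9, H7-O3, H1-N1 and N7-H7 are about equally far along at the transition state. In numbers, the four forming and breaking bonds have made 21% of their change in bond order on average at the transition state. The blind forecast that the transition state would be central does not hold: the saddle point is early.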